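`[H]/N=[C:6]([O:5]O)/[CH:8]=[CH:3]\O`

Let us put the bonds on the board. C3-O5 forms and C6-O5 breaks, and that is the whole traffic of atoms: the hydroperoxy group leaves one carbon and arrives at another. We start from `[H]/N=[C:6]([O:5]O)/[CH:8]=[CH:3]\O`, where O5 is bonded to C6, the carbon that also carries the imine nitrogen. C6 is joined to C8, and C8 is double-bonded to C3, which bears the hydroxyl group. We end at `N=[C:6]=[CH:8][CH:3](O)[O:5]O`.

Now the carbon chain between the two ends. C3-C8 drops to a single bond, while C6-C8 rises to a double bond. In the product C6 is therefore double-bonded on both sides, to nitrogen and to C8, and C3 has become a saturated carbon holding both the hydroxyl and the hydroperoxy group.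

What does the saddle point look like? O5 has to reach from C6 across C8 to C3, so the reacting atoms C3, C8, C6 and O5 form a ring of four atoms at the transition state. The saddle point and the minima on both sides of it were optimised at B3LYP-D3(BJ)/def2-SVP, and every other level we write down is a single point on those structures.

That leaves us with questions for the board. How high is the barrier for such a shift of oxygen along three carbons? What does each of the other levels make of it? And what does the step cost or return between its two minima?

We write down the convention for our energies: barriers are counted from the minimum at the reactant end of the path; unless something else is named they are given in electronic energy, in the gas phase, at B3LYP-D3(BJ)/def2-SVP.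

For the barriers, the barrier in electronic energy above the minimum at the reactant end of the path in the gas phase, always with the saddle point and the minima on both sides as optimised at B3LYP-D3(BJ)/def2-SVP, comes to 55.2 kcal/mol at B3LYP-D3(BJ)/def2-SVP, 55.9 kcal/mol at B3LYP/def2-SVP and 57.1 kcal/mol at ωB97M-V/def2-TZVP.

Next the two ends of the path. At the geometry's own level we obtain a reaction energy of 15.5 kcal/mol in electronic energy between the minima at the two ends of the path at B3LYP-D3(BJ)/def2-SVP in the gas phase. For the second level on our board, the calculation yields a reaction energy of 15.9 kcal/mol in electronic energy between the minima at the two ends of the path at B3LYP/def2-SVP//B3LYP-D3(BJ)/def2-SVP in the gas phase. The third level returns a reaction energy of 13.5 kcal/mol in electronic energy between the minima at the two ends of the path at ωB97M-V/def2-TZVP//B3LYP-D3(BJ)/def2-SVP in the gas phase.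

Now the shifts of the barrier against the geometry's own level, in the same order. To begin, going from B3LYP-D3(BJ)/def2-SVP to B3LYP/def2-SVP//B3LYP-D3(BJ)/def2-SVP, in electronic energy in the gas phase, moves the barrier, counted from the minimum at the reactant end of the path, by 0.8 kcal/mol, which counts as about the same. Then, going from B3LYP-D3(BJ)/def2-SVP to ωB97M-V/def2-TZVP//B3LYP-D3(BJ)/def2-SVP, in electronic energy in the gas phase, raises the barrier, counted from the minimum at the reactant end of the path, by 1.9 kcal/mol.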